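`O=C(C(F)(F)F)[C:3]1=[CH:7][CH:13]=[CH:9][CH2:1][CH2:8]1.[CH:10]#[CH:11]`

The trifluoroacetyl group sits on C3, a ring carbon bonded to C8, and C8 and its neighbour C1 are the two methylene carbons of the ring, each with two hydrogens as drawn: `O=C(C(F)(F)F)[C:3]1=[CH:7][CH:13]=[CH:9][CH2:1][CH2:8]1.[CH:10]#[CH:11]>>O=C(C(F)(F)F)[c:3]1[cH:7][cH:13][cH:9][cH:1][cH:8]1.[CH2:10]=[CH2:11]`. The step drawn here, read from left to right, is a transfer of two hydrogens from a cyclohexadiene to an alkyne, drawn as one step. On the left stand `O=C([C:3]1=[CH:7][CH:13]=[CH:9][CH2:1][CH2:8]1)C(F)(F)F`, a ketone with a trifluoromethyl group on one side of its carbonyl carbon and a ring of six carbons with two double bonds on the other, and ethyne, `[CH:10]#[CH:11]`. On the right stand `O=C([c:3]1[cH:7][cH:13][cH:9][cH:1][cH:8]1)C(F)(F)F`, a ketone with the trifluoromethyl group on one side and a benzene ring on the other, and ethene, `[CH2:10]=[CH2:11]`. The new bonds on the product side are H1-C10 and H8-C11, and the bonds gone from the ring are C1-H1 and C8-H8. H1 passes from C1 to C10, and H8 passes from C8 to C11. C1 and C8 each carry one hydrogen in the product. C10 and C11 each carry one hydrogen in ethyne and two in ethene, and C10-C11 is drawn triple on the left and double on the right. In the ring, C1-C8, C1-C9, C8-C3 and C7-C13 gain double-bond character, and C13-C9 and C3-C7 give up their drawn double bonds to become benzene ring bonds. Each reaction energy is taken between the separate, relaxed molecules of the two sides; the energies are electronic, in the gas phase; the geometries come from B3LYP-D3(BJ)/def2-SVP and stay the same at both levels. At B3LYP-D3(BJ)/def2-SVP this step's reaction energy is -52.1 kcal/mol; at B3LYP-D3(BJ)/def2-TZVP it is -50.5 kcal/mol; the shift is +1.6 kcal/mol. Over 46 counted steps of this class, the shift has a median of +0.9 kcal/mol, eight of ten from +0.6 kcal/mol to +1.4 kcal/mol; this step, one of those counted, lies over that span. On a further step of the class, add 0.9 kcal/mol to the value at B3LYP-D3(BJ)/def2-SVP, and the result estimates that step's reaction energy at B3LYP-D3(BJ)/def2-TZVP, usually to within 0.5 kcal/mol, as far as that span reaches from the median; the margin tells how well the one level can stand in for the other in this class, not how accurate either is; the margin, 0.5 kcal/mol, is more than half of the median's 0.9 kcal/mol: the rule tells which way the reaction energy shifts rather than by how much. On this step: -52.1 kcal/mol plus 0.9 kcal/mol gives -51.2 kcal/mol; the calculation at B3LYP-D3(BJ)/def2-TZVP has -50.5 kcal/mol; the two values lie 0.7 kcal/mol apart, outside the margin; if the 0.9 kcal/mol is left out, the gap comes to 1.6 kcal/mol.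

How often such an estimate holds was counted on some computed cases of the class; for further cases it may hold less often.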